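I need the bonds to make and break, and I read them off `CCC[CH2:6][CH2:3][S@+:4](C)[CH2-:1]>>C[S:4][CH3:1].CCC[CH:6]=[CH2:3]`. H6-C1 forms. H6-C6 breaks. C3-S4 breaks. C6-C3 rises to a double bond. S4 carries the positive charge, and C1, its methylene neighbour, carries the negative one. S4 also holds a methyl group and C3. C3 is bonded to C6, and C6 carries H6. So H6 has to travel from C6 to C1. The sulfur leaves with C1 and its methyl group as `CSC`. The chain stays behind as `C=CCCC`.

The step drawn here, read from left to right, is an alpha',beta elimination of a free sulfonium ylide over five centres, the ylide carbon taking the beta hydrogen, giving an alkene and a sulfide.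

Now I put my questions. How high is the saddle point of this step? From which point do I count? How far does the number move when I change the level on fixed geometries? How far does it move when I change the medium?

I commit to one convention now. Unless the sentence names something else, read every energy as electronic energy at ωB97M-V/def2-TZVP on geometries from B3LYP-D3(BJ)/def2-SVP in the gas phase and every barrier as measured from the reactant at its lowest located minimum. The step then has a barrier of 20.7 kcal/mol above the reactant at its lowest located minimum, in electronic energy at ωB97M-V/def2-TZVP//B3LYP-D3(BJ)/def2-SVP in the gas phase.

Next, the starting point. The path has a minimum of its own at the reactant end, and I count from that one now. Counted this way, the step has a barrier of 20.7 kcal/mol above the minimum at the reactant end of the path, in electronic energy at ωB97M-V/def2-TZVP//B3LYP-D3(BJ)/def2-SVP in the gas phase.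

I turn to my third question. The geometries stay fixed. The barrier in electronic energy above the reactant at its lowest located minimum in the gas phase, always with the saddle point and the minima on both sides as optimised at B3LYP-D3(BJ)/def2-SVP, comes to 11.7 kcal/mol at B3LYP-D3(BJ)/def2-SVP, 15.6 kcal/mol at B3LYP-D3(BJ)/def2-TZVP, 17.1 kcal/mol at PBE0-D3(BJ)/def2-TZVP, 20.0 kcal/mol at ωB97X-D/def2-TZVP and 20.7 kcal/mol at ωB97M-V/def2-TZVP.

Now I take the shifts against the level of the geometries, one at a time. Going from B3LYP-D3(BJ)/def2-SVP to B3LYP-D3(BJ)/def2-TZVP//B3LYP-D3(BJ)/def2-SVP, in electronic energy in the gas phase, raises the barrier, counted from the reactant at its lowest located minimum, by 3.9 kcal/mol. Next, going from B3LYP-D3(BJ)/def2-SVP to PBE0-D3(BJ)/def2-TZVP//B3LYP-D3(BJ)/def2-SVP, in electronic energy in the gas phase, raises the barrier, counted from the reactant at its lowest located minimum, by 5.4 kcal/mol. And going from B3LYP-D3(BJ)/def2-SVP to ωB97X-D/def2-TZVP//B3LYP-D3(BJ)/def2-SVP, in electronic energy in the gas phase, raises the barrier, counted from the reactant at its lowest located minimum, by 8.3 kcal/mol.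

The medium is my last question. At B3LYP-D3(BJ)/def2-SVP, in electronic energy, a conductor-like polarizable continuum model of acetonitrile in place of the gas phase raises the barrier, counted from the reactant at its lowest located minimum, by 1.6 kcal/mol. With the second model, at B3LYP-D3(BJ)/def2-SVP, in electronic energy, the SMD (solvation model based on density) continuum model of acetonitrile in place of the gas phase raises the barrier, counted from the reactant at its lowest located minimum, by 1.7 kcal/mol. I turn to the other solvent. At B3LYP-D3(BJ)/def2-SVP, in electronic energy, a conductor-like polarizable continuum model of toluene in place of the gas phase moves the barrier, counted from the reactant at its lowest located minimum, by 0.8 kcal/mol: the two values count as about the same. With its second model, at B3LYP-D3(BJ)/def2-SVP, in electronic energy, the SMD (solvation model based on density) continuum model of toluene in place of the gas phase moves the barrier, counted from the reactant at its lowest located minimum, by 0.4 kcal/mol: the two values count as about the same.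

Where does the step lead? The path shows a -36.0 kcal/mol reaction energy between the minima at the two ends of the path, in electronic energy at B3LYP-D3(BJ)/def2-SVP in the gas phase. The step has a -31.0 kcal/mol reaction energy between the minima at the two ends of the path, in electronic energy at ωB97M-V/def2-TZVP//B3LYP-D3(BJ)/def2-SVP in the gas phase.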